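Look at what sits on the reacting atoms in this step: `CC(C)/[CH:9]=[S+:1]/[O-:5].c1cc([CH:2]=[CH2:3])cs1>>CC(C)[C@@H:9]1[S:1][O:5][CH2:3][C@@H:2]1c1ccsc1`. On the left, C9 carries an isopropyl group and one hydrogen, and a double bond joins it to S1. S1 bears a formal positive charge, and O5, bonded to it, bears a formal negative charge. In the partner, C2 carries a thiophene ring and one hydrogen, and a double bond joins it to C3, a methylene end. The step drawn here, read from left to right, is a 1,3-dipolar cycloaddition of a sulfine (a thiocarbonyl oxide) to an alkene. This sulfine has two forms, and this step starts from the one with the larger group on carbon across from the oxygen; its barrier and reaction energy count from that form alone. Which bonds change, then? Two bonds form, you can see: C9-C2 and O5-C3. Meanwhile C9-S1 drops to a single bond, and C2-C3 drops to a single bond. And what is new in the product, `CC(C)[C@@H:9]1[S:1][O:5][CH2:3][C@@H:2]1c1ccsc1`? You now have a five-membered ring of C9, S1, O5, C3 and C2, with no formal charges. Its neighbouring carbons C9 and C2 bear the isopropyl group and the thiophene ring, and C3 is a methylene group bonded to O5. In this class two molecules meet at the saddle point; level, geometries and harmonic frequencies: B3LYP-D3(BJ)/def2-SVP, gas phase; both barriers count from the separated molecules. At absolute zero the vibrations still hold energy, the zero-point energy; its change up to the saddle point corrects the electronic barrier. This step's barrier goes from 6.7 kcal/mol in electronic energy to 8.2 kcal/mol with zero-point energy: by +1.5 kcal/mol. Counted over 491 of the class's steps, the correction has a median of +1.5 kcal/mol; the middle four fifths reach from +1.3 kcal/mol to +1.8 kcal/mol; the step told here lies inside that range. A margin of 0.3 kcal/mol around the electronic barrier plus 1.5 kcal/mol took in at least four in five of these steps: keep it for a further step. Applied here the rule yields 8.2 kcal/mol, the calculation 8.2 kcal/mol; that leaves 0.0 kcal/mol, which is inside the margin. The def2-SVP basis is too small for the bonds of oxidised sulfur. This step's electronic barrier is better taken from ωB97M-V/def2-TZVP, which on the same geometries gives 18.3 kcal/mol.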